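`C[C:1](=[O:8])[C@H:9](c1ccoc1)[SiH:2](C)C`

Carbon C9 of the starting ketone carries a hydrogen and three further groups: the dimethylsilyl group through Si2, a furan ring, and the carbonyl carbon C1, which in turn bears a methyl group and the oxygen O8. Silicon is thus bonded to the carbon next to the carbonyl group and stands two bonds away from C1. The step as drawn is `C[C:1](=[O:8])[C@H:9](c1ccoc1)[SiH:2](C)C>>C/[C:1]([O:8][SiH:2](C)C)=[CH:9]/c1ccoc1`. As drawn, from left to right, this step is a 1,3-shift of a silyl group from carbon to oxygen. Si2-O8 forms and Si2-C9 breaks in the same step. C9-C1 rises to a double bond, and C1-O8 drops to a single bond.

This one saddle point can be quoted with several numbers. How high is it on the bare electronic surface, where does it stand in each further kind of energy, and what do other levels of theory and a continuum solvent give? Barriers are counted from the reactant at its lowest located minimum; unless something else is named they are given in electronic energy, in the gas phase, at ωB97M-V/def2-TZVP//B3LYP-D3(BJ)/def2-SVP. On that footing the calculation places at the saddle point a barrier in electronic energy above the reactant at its lowest located minimum at ωB97M-V/def2-TZVP//B3LYP-D3(BJ)/def2-SVP in the gas phase that comes to 32.3 kcal/mol.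

The first correction to that number brings a barrier in electronic energy with zero-point energy above the reactant at its lowest located minimum at ωB97M-V/def2-TZVP//B3LYP-D3(BJ)/def2-SVP in the gas phase that comes to 31.3 kcal/mol. The thermal terms then bring a barrier in enthalpy above the reactant at its lowest located minimum at ωB97M-V/def2-TZVP//B3LYP-D3(BJ)/def2-SVP in the gas phase that comes to 31.1 kcal/mol. The free energy of activation is the difference in Gibbs free energy between the saddle point and the starting minimum. For this step the calculation has a barrier in free energy (harmonic, 1 atm) above the reactant at its lowest located minimum at ωB97M-V/def2-TZVP//B3LYP-D3(BJ)/def2-SVP in the gas phase that comes to 31.0 kcal/mol. The treatment of the low modes brings a barrier in free energy (low modes after Grimme, 1 atm) above the reactant at its lowest located minimum at ωB97M-V/def2-TZVP//B3LYP-D3(BJ)/def2-SVP in the gas phase that comes to 31.4 kcal/mol. With the standard state changed, the computed values are a barrier in free energy (harmonic, 1 M) above the reactant at its lowest located minimum at ωB97M-V/def2-TZVP//B3LYP-D3(BJ)/def2-SVP in the gas phase that comes to 31.0 kcal/mol and a barrier in free energy (low modes after Grimme, 1 M) above the reactant at its lowest located minimum at ωB97M-V/def2-TZVP//B3LYP-D3(BJ)/def2-SVP in the gas phase that comes to 31.4 kcal/mol. Seen from the level of the geometries, going from electronic energy to enthalpy at B3LYP-D3(BJ)/def2-SVP in the gas phase lowers the barrier, counted from the reactant at its lowest located minimum, by 1.2 kcal/mol, and going from electronic energy to free energy (harmonic, 1 atm) at B3LYP-D3(BJ)/def2-SVP in the gas phase lowers the barrier, counted from the reactant at its lowest located minimum, by 1.3 kcal/mol. On the same footing, going from electronic energy to free energy (low modes after Grimme, 1 atm) at B3LYP-D3(BJ)/def2-SVP in the gas phase moves the barrier, counted from the reactant at its lowest located minimum, by 0.9 kcal/mol, which counts as about the same.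

What does the choice of level do to the number? Keeping the structures of the saddle point and of the minima on both sides as B3LYP-D3(BJ)/def2-SVP gave them, the barrier in electronic energy above the reactant at its lowest located minimum in the gas phase is 35.2 kcal/mol at B3LYP-D3(BJ)/def2-SVP, 33.7 kcal/mol at B3LYP-D3(BJ)/def2-TZVP, 36.1 kcal/mol at M06-2X/6-311+G(d,p), 38.1 kcal/mol at ωB97X-D/6-311+G(d,p) and 32.3 kcal/mol at ωB97M-V/def2-TZVP. Each level can also be taken singly against the one that produced the structures. Taking the basis first, set against B3LYP-D3(BJ)/def2-SVP, B3LYP-D3(BJ)/def2-TZVP//B3LYP-D3(BJ)/def2-SVP lowers the barrier, counted from the reactant at its lowest located minimum, by 1.5 kcal/mol, both in electronic energy in the gas phase. In turn, set against B3LYP-D3(BJ)/def2-SVP, M06-2X/6-311+G(d,p)//B3LYP-D3(BJ)/def2-SVP moves the barrier, counted from the reactant at its lowest located minimum, by 0.9 kcal/mol, which counts as about the same, both in electronic energy in the gas phase. Then, set against B3LYP-D3(BJ)/def2-SVP, ωB97X-D/6-311+G(d,p)//B3LYP-D3(BJ)/def2-SVP raises the barrier, counted from the reactant at its lowest located minimum, by 2.9 kcal/mol, both in electronic energy in the gas phase.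

The continuum solvent enters last, in two models for each of two solvents. For the first solvent, going from the gas phase to a conductor-like polarizable continuum model of acetonitrile at B3LYP-D3(BJ)/def2-SVP, in electronic energy, moves the barrier, counted from the reactant at its lowest located minimum, by 0.7 kcal/mol, which counts as about the same, and going from the gas phase to the SMD (solvation model based on density) continuum model of acetonitrile at B3LYP-D3(BJ)/def2-SVP, in electronic energy, moves the barrier, counted from the reactant at its lowest located minimum, by 0.5 kcal/mol, which counts as about the same. For the second solvent, going from the gas phase to a conductor-like polarizable continuum model of toluene at B3LYP-D3(BJ)/def2-SVP, in electronic energy, moves the barrier, counted from the reactant at its lowest located minimum, by 0.4 kcal/mol, which counts as about the same, and going from the gas phase to the SMD (solvation model based on density) continuum model of toluene at B3LYP-D3(BJ)/def2-SVP, in electronic energy, moves the barrier, counted from the reactant at its lowest located minimum, by 0.3 kcal/mol, which counts as about the same.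

Where does the step lead? The path shows a reaction energy of -12.2 kcal/mol in electronic energy between the minima at the two ends of the path at B3LYP-D3(BJ)/def2-SVP in the gas phase. The calculation reaches a reaction energy of -12.9 kcal/mol in electronic energy between the minima at the two ends of the path at ωB97M-V/def2-TZVP//B3LYP-D3(BJ)/def2-SVP in the gas phase.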